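`O=[C:9]([N:6]=[N+:5]=[N-:3])[C:2]1(c2ccccc2F)CC1`

C2-N6 forms while C2-C9 and N6-N5 break, and in the same step C9-N6 rises to a double bond and N5-N3 gains triple-bond character: `O=[C:9]([N:6]=[N+:5]=[N-:3])[C:2]1(c2ccccc2F)CC1>>[N:3]#[N:5].O=[C:9]=[N:6][C:2]1(c2ccccc2F)CC1`. The one reactant is `O=[C:9]([N:6]=[N+:5]=[N-:3])[C:2]1(c2ccccc2F)CC1`. Its azide group is a chain of three nitrogen atoms in the order N6, N5, N3, with a formal positive charge on the central atom N5 and a formal negative charge on the terminal atom N3. The third nitrogen, N6, is attached to the carbonyl carbon C9, which also bears a doubly bonded oxygen atom. The remaining neighbour of C9 is C2, a ring carbon that carries no hydrogen. Besides C9, atom C2 holds a fluorophenyl group and two methylene groups. These two methylene groups are joined to each other, and the saturated ring is a cyclopropane of three carbon atoms. The fluorine atom stands on the benzene ring carbon next to the one attached to C2. The step gives two molecules. Atoms N3 and N5 leave as dinitrogen, `[N:3]#[N:5]`, which contains no carbon. The other product is the isocyanate `O=[C:9]=[N:6][C:2]1(c2ccccc2F)CC1`, in which C9 carries just the oxygen atom and N6, and N6 carries C9 and C2. Atom C2 thus passes from carbon to nitrogen with all of its substituents. In the product it still holds the fluorophenyl group and both methylene groups, so the cyclopropane ring is intact as drawn, and the fluorine atom keeps its place on the benzene ring. Neither product has a formal charge.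
As drawn, this reaction is a Curtius rearrangement; a card of that class is counted over 58 such reactions that we have computed ourselves, each with a path that joins its two ends; all of them start from an acyl azide in which a tertiary carbon shifts (Curtius). At ωB97M-V/def2-TZVP//B3LYP-D3(BJ)/def2-SVP in the gas phase, all energies are electronic; a barrier counts from the minimum at the reactant end of the path. Eight of ten barriers of the card lie between 28.1 kcal/mol and 31.1 kcal/mol; the median is 29.3 kcal/mol. Tried on its own members, each left out in turn, the median of the others misses the calculated barrier by 1.0 kcal/mol on the mean; 95% of these estimates lie within two kcal/mol. For this reaction the estimate, the median of the other members, is 29.3 kcal/mol. Computed for this reaction itself, the barrier is 30.8 kcal/mol. This barrier lies inside the span in which eight of ten of the card's barriers lie. At 1.5 kcal/mol too low, the estimate's miss is about as large as the card's mean error of 1.0 kcal/mol. At the saddle point, C2-N6: between 2.16 Å and 2.27 Å in eight of ten of the card's reactions, 2.23 Å by the card's estimate, 2.17 Å in the calculation; C2-C9: between 1.57 Å and 1.67 Å in eight of ten of the card's reactions, 1.63 Å by the card's estimate, 1.58 Å in the calculation; N6-N5: between 1.77 Å and 1.81 Å in eight of ten of the card's reactions, 1.79 Å by the card's estimate, 1.77 Å in the calculation. Judged by how far the bond changes have come, the transition state is early.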